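Which bonds have to be made and broken in `C/[N+:5]([CH2-:2])=[CH:8]\[C:1](C)=O.C1CC1[C:9]#[CH:7]>>C[N:5]1[CH2:2][C:9](C2CC2)=[CH:7][C@@H:8]1[C:1](C)=O`?

As drawn, from left to right, this step is a 1,3-dipolar cycloaddition of an azomethine ylide to an alkyne. Two bonds have to be made: C8-C7 forms, and C2-C9 forms. The drawing shows none that breaks. C7-C9, a triple bond in `C#CC1CC1`, is drawn as a double bond in `CC(=O)[C@H]1C=C(C2CC2)CN1C`, and N5-C8 goes from a double bond to a single bond.

In the ylide `[CH2-:2]/[N+:5](C)=[CH:8]/[C:1](C)=O`, N5 carries a formal positive charge and a methyl group. C2 is a methylene end with a formal negative charge, bonded to N5. C8 is doubly bonded to N5 and bears one hydrogen and an acetyl group, whose carbonyl carbon is C1. In the alkyne, C7 is the terminal carbon with one hydrogen, and C9 bears a cyclopropyl group.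

The product has a ring of five atoms: N5, C2, C9, C7 and C8. Neither N5 nor C2 has a formal charge there. In that ring the cyclopropyl group stands on C9, next to C2, and the acetyl group stands on C8, next to C7. C8 is drawn as a stereocentre of one configuration.

All barriers rest on electronic energies from B3LYP-D3(BJ)/def2-SVP; as its zero a barrier has the separated molecules; every structure stays as optimised in the gas phase; a solvent model changes the energy alone. This step's barrier is 3.4 kcal/mol in the gas phase and 6.3 kcal/mol in a conductor-like polarizable continuum model of acetonitrile: the change of medium shifts the barrier by +2.9 kcal/mol. Looking at all 142 counted steps of this class, a median shift of +2.6 kcal/mol is found, and a span of +1.8 kcal/mol to +3.2 kcal/mol for eight of ten; this step, itself counted, lies within that span. As for a further step of this class, the barrier in the gas phase plus 2.6 kcal/mol serves as the estimate of the one in the conductor-like model of acetonitrile, plus or minus 0.8 kcal/mol, the span's greatest distance from the median; such a margin leaves the continuum model's own error aside. On the present step 3.4 kcal/mol plus 2.6 kcal/mol comes out at 6.0 kcal/mol, and the calculation in the conductor-like model of acetonitrile has 6.3 kcal/mol; the gap, 0.3 kcal/mol, lies inside the margin; the barrier in the gas phase, left as it is, lies 2.9 kcal/mol from the value computed in the conductor-like model of acetonitrile.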